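In `COC(=O)C[C:3]1=[CH:2][CH2:6]N(C)[CH2:1]1>>COC(=O)C[c:3]1[cH:2][cH:6]n(C)[cH:1]1.[H][H]`, the ring nitrogen lying between the reacting carbons C1 and C6 bears a methyl group, and C3, bonded to C1, bears a methylene group that links it to a methyl ester. As drawn, from left to right, this step is a loss of dihydrogen from a five-membered ring (a 1,4-elimination across the ring). The reactant is a dihydropyrrole: its ring runs from the nitrogen through C1, C3, C2 and C6 back to the nitrogen, and its one ring double bond is C2-C3. C1 and C6 are both methylene carbons of the ring, each bonded to the nitrogen and carrying two hydrogens; H1 is one of the pair on C1, and H6 is one of the pair on C6. The other carbon neighbour of C1 is C3, which holds the side chain and carries no hydrogen. The other carbon neighbour of C6 is C2, which carries one hydrogen and no side chain. In the side chain, the methylene carbon stands between C3 and the carbonyl carbon of the ester group. Two bonds break in this step: H6-C6 and C1-H1. The two hydrogens are joined by the new bond H6-H1 and leave as dihydrogen, `[H][H]`. Within the ring, C2-C3 drops to a single bond, while C6-C2 rises to a double bond and C3-C1 rises to a double bond. The product, `COC(=O)C[c:3]1[cH:2][cH:6]n(C)[cH:1]1`, is a pyrrole in which C1 and C6 each bear one hydrogen. Barriers from the reactant at its lowest located minimum, in electronic energy, in the gas phase, on geometries optimised at B3LYP-D3(BJ)/def2-SVP. This step's barrier is 45.9 kcal/mol at B3LYP-D3(BJ)/def2-SVP and 46.4 kcal/mol at B3LYP-D3(BJ)/def2-TZVP: it moves by +0.5 kcal/mol. That move has a median of +0.9 kcal/mol in its class (149 steps computed alike) and runs from +0.3 kcal/mol to +1.7 kcal/mol in eight of ten: this step lies inside that span. A next step of this class computed alike: its barrier at B3LYP-D3(BJ)/def2-SVP plus the class's median, give or take 0.8 kcal/mol, is what to expect at B3LYP-D3(BJ)/def2-TZVP: it held in eight of ten or more of these steps. For this step too the sum came within the allowance: 46.8 kcal/mol, 0.4 kcal/mol from its barrier at B3LYP-D3(BJ)/def2-TZVP.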